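`FC(F)(F)[C:6]([CH:1]=[C:9]=[O:8])=[O:7].C[CH:2]=[O:4]>>C[C@@H:2]1[O:7][C:6](C(F)(F)F)=[CH:1][C:9](=[O:8])[O:4]1`

`FC(F)(F)[C:6]([CH:1]=[C:9]=[O:8])=[O:7].[CH2:2]=[O:4]>>FC(F)(F)[C:6]1=[CH:1][C:9](=[O:8])[O:4][CH2:2][O:7]1`

Taken from left to right as drawn, each of the two reactions is a [4+2] cycloaddition of an alpha-oxoketene with a carbonyl compound to a 1,3-dioxin-4-one.

The single change between the two structures is the group on C2: a methyl group in the methyl member, a hydrogen atom in the hydrogen member. On the left-hand side of each member stand two molecules. One is the same alpha-oxoketene in both, in which C6 bears O7 and a trifluoromethyl group and is joined through C1 to the ketene carbon C9, with O8 on C9. The other is the carbonyl compound, with C2 doubly bonded to O4: acetaldehyde in the methyl member, formaldehyde in the hydrogen member. On the right-hand side of each member stands one molecule with a six-membered ring. The ring runs from C2 through O7, C6, C1, C9 and O4 back to C2. Two bonds are new on that side: O7-C2 forms and C9-O4 forms. Of the bonds of the left-hand side, O7-C6 drops to a single bond, C1-C9 drops to a single bond and C2-O4 drops to a single bond, while C6-C1 rises to a double bond. The changed group stands on an atom whose bonds change: on C2, the carbonyl carbon on the left-hand side and the ring carbon between O4 and O7 on the right-hand side.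

Either member's reaction energy is a difference between the separate, relaxed molecules of the two sides: right-hand side less left-hand side; structures are not part of the comparison: reactants and products are those optimised at B3LYP-D3(BJ)/def2-SVP for both levels; only the level changes; the reaction energies stay electronic and in the gas phase; two reaction energies within 1.0 kcal/mol of each other are too close to call; otherwise the more negative one is named as the lower.

The methyl member has a reaction energy of -34.4 kcal/mol at M06-2X/def2-TZVP, the hydrogen member one of -36.8 kcal/mol: a difference of 2.4 kcal/mol, and the hydrogen member lies lower.

Taken at ωB97M-V/def2-TZVP, the reaction energy is -32.3 kcal/mol in the methyl member's case and -34.1 kcal/mol in the hydrogen member's, so that the hydrogen member lies 1.8 kcal/mol lower.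

On paper, the hydrogen member's reaction forwards and the methyl member's backwards add up to an exchange, whose energy is the hydrogen member's reaction energy less the methyl member's.

On going from M06-2X/def2-TZVP to ωB97M-V/def2-TZVP the reaction energy of the methyl member shifts by +2.1 kcal/mol, the one of the hydrogen member by +2.7 kcal/mol; the difference between the two changes by 0.6 kcal/mol, from -2.4 kcal/mol to -1.8 kcal/mol.

From 470 reactions of this class 828 pairs were formed and counted: a reaction energy shifts by 1.9 kcal/mol in the median, a difference by 0.3 kcal/mol (sizes only); eight in ten differences change by 0.5 kcal/mol at most; for the 571 pairs that can be ranked at M06-2X/def2-TZVP, the ranking at ωB97M-V/def2-TZVP is the same in 531, reversed in none and too close to call in 40; the pairs counted for the class include this pair.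

If a further pair from the class is to be judged, estimate the difference at ωB97M-V/def2-TZVP by the one at M06-2X/def2-TZVP; eight times out of ten the two lie within 0.5 kcal/mol; of the 571 ranked pairs the ranking survives in 531; one reaction energy alone shifts by 1.9 kcal/mol in the median, at least double the 0.3 kcal/mol of a difference; whether either level is right in itself, these counts do not say.

In this pair the difference changes by 0.6 kcal/mol, outside the rule's 0.5 kcal/mol; at M06-2X/def2-TZVP as at ωB97M-V/def2-TZVP, the lower reaction energy belongs to the hydrogen member.

How often such an estimate holds was counted on some computed cases of the class; for further cases it may hold less often.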